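`[CH3:6][OH:7].CC(C)O[C@@H](C)[CH:9]=[O:5]>>[CH2:6]=[O:7].CC(C)O[C@@H](C)[CH2:9][OH:5]`

`[CH3:6][OH:7].C[C@H](c1ccoc1)[CH:9]=[O:5]>>[CH2:6]=[O:7].C[C@H](c1ccoc1)[CH2:9][OH:5]`

One class holds both reactions shown: taken from left to right as drawn, either one is an uncatalysed transfer of two hydrogens from an alcohol to a carbonyl group.

The single change between the two structures is one group: the isopropoxy member carries an isopropoxy group where the 3-furyl member carries a 3-furyl group, a five-membered ring. The left-hand side of each reaction holds methanol, with C6, O7, H6 and H7, and an aldehyde whose carbonyl group joins C9 and O5. The right-hand side holds formaldehyde, made of C6 and O7 with their remaining hydrogens, and a primary alcohol built on C9 and O5. In both reactions the right-hand side has two bonds that the left-hand side lacks, H6-C9 and H7-O5, and two are gone, H6-C6 and O7-H7. C6-O7 rises to a double bond, and C9-O5 drops to a single bond. The changed group stands on no atom whose bonds change. On each side it sits on the carbon next to C9. The isopropoxy group is attached to that carbon through its oxygen, the 3-furyl group through a ring carbon. That places the attaching atom of the group two bonds from C9 and three bonds from O5. C6 and O7 lie in the other molecule on both sides.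

Reactants and products keep the structures optimised at B3LYP-D3(BJ)/def2-SVP, where their harmonic frequencies are computed as well; which member has the lower, that is the more negative, reaction energy is said only for differences above 1.0 kcal/mol; a reaction energy is, for both members, the difference between the separate, relaxed molecules of the two sides, left-hand side subtracted from right-hand side; the reaction energies compared come from the single level B3LYP-D3(BJ)/def2-SVP, for the gas phase; a molecule's zero-point-corrected energy takes in, beside the electronic energy, the energy that its harmonic vibrations keep at absolute zero.

In electronic energy, 0.3 kcal/mol is computed as the reaction energy of the isopropoxy member, 3.7 kcal/mol as that of the 3-furyl member: the isopropoxy member is lower in reaction energy by 3.4 kcal/mol.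

For the reaction energy in the zero-point-corrected energy the calculation returns 0.6 kcal/mol for the isopropoxy member and 3.7 kcal/mol for the 3-furyl member: the isopropoxy member is lower in reaction energy by 3.1 kcal/mol.

The difference, the 3-furyl member's reaction energy less the isopropoxy member's, is itself a reaction energy: that of a formal exchange, the 3-furyl member's reaction run forwards and the isopropoxy member's run backwards.

As the kind of energy changes, the isopropoxy member's reaction energy shifts by +0.3 kcal/mol, the 3-furyl member's by 0.0 kcal/mol; the difference was +3.4 kcal/mol and becomes +3.1 kcal/mol: a change of 0.3 kcal/mol.

From 215 reactions of this class 242 pairs were formed and counted: the median sizes are 0.3 kcal/mol for the shift of a reaction energy and 0.2 kcal/mol for the change of a difference; in eight pairs out of ten the change stays at 0.4 kcal/mol or less; 153 pairs can be ranked in electronic energy, and in the zero-point-corrected energy the ranking is unchanged in 145, reversed in none and lost, as too close, in 8; this pair was itself counted.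

On a further pair from this class, take the difference in the zero-point-corrected energy to be its value in electronic energy: within 0.4 kcal/mol of that value eight times out of ten; in 145 of the 153 ranked pairs the lower member stays the same; the 0.2 kcal/mol of a difference compares with 0.3 kcal/mol for a reaction energy on its own: larger, though not double; agreement between the two settings is counted; the accuracy of the harmonic treatment is a separate matter.

This pair's own difference changes by 0.3 kcal/mol between the two settings, within the rule's 0.4 kcal/mol; and the isopropoxy member keeps the lower reaction energy from electronic energy to the zero-point-corrected energy.

How often such an estimate holds was counted on some computed cases of the class; for further cases it may hold less often.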